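Let us put the whole step on the board: `C/[N+:6]([O-:1])=[CH:8]/c1cccc(Cl)c1.C[C:7]#[C:4]CO>>C[N:6]1[O:1][C:7](C)=[C:4](CO)[C@H:8]1c1cccc(Cl)c1`. We start on the left with the groups around the reacting atoms. N6 carries a methyl group and O1, with the formal plus charge on N6 and the minus on O1. Its neighbour C8 carries a hydrogen and a chlorophenyl ring. In the other partner, a triple bond joins C7 and C4; C7 bears a methyl group and C4 a hydroxymethyl group. Two bonds form, C8-C4 and O1-C7, and C8-N6 drops to a single bond. The product keeps a double bond between C7 and C4. At the transition state, the reacting atoms form a ring of five atoms.

The step drawn here, read from left to right, is a 1,3-dipolar cycloaddition of a nitrone to an alkyne.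

How hard should this be? The forecaster reasoned that an internal, unactivated alkyne would be a poor partner for a nitrone. To the forecaster the chlorophenyl ring should help the electronic match somewhat. It argued that the methyl and hydroxymethyl groups on the alkyne would raise the barrier. The forecaster expected a strongly exothermic step, since a triple bond and the dipole would give way to two new bonds and a ring double bond. It reasoned that lost aryl conjugation and the weak nitrogen-oxygen single bond would temper this.

Now we need a convention for our energies: the setting, unless another is named: electronic energy, ωB97M-V/def2-TZVP//B3LYP-D3(BJ)/def2-SVP, the gas phase, with a barrier measured from the separated molecules. The calculation gives a barrier that comes to 14.2 kcal/mol above the separated molecules, in electronic energy at ωB97M-V/def2-TZVP//B3LYP-D3(BJ)/def2-SVP in the gas phase.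

The blind forecast of 17.0 kcal/mol for the barrier in electronic energy above the separated molecules at ωB97M-V/def2-TZVP//B3LYP-D3(BJ)/def2-SVP in the gas phase came out 2.8 kcal/mol too high.

Let us keep the structures on the board and change the method: one set of structures, the saddle point and the minima on both sides as optimised at B3LYP-D3(BJ)/def2-SVP, gives a barrier in electronic energy above the separated molecules in the gas phase of 10.1 kcal/mol at B3LYP-D3(BJ)/def2-SVP, 15.0 kcal/mol at B3LYP-D3(BJ)/def2-TZVP, 16.7 kcal/mol at M06-2X/def2-TZVP, 15.1 kcal/mol at ωB97X-D/6-311+G(d,p) and 14.2 kcal/mol at ωB97M-V/def2-TZVP. Taking each against the geometry's own level, going from B3LYP-D3(BJ)/def2-SVP to B3LYP-D3(BJ)/def2-TZVP//B3LYP-D3(BJ)/def2-SVP, in electronic energy in the gas phase, raises the barrier, counted from the separated molecules, by 4.9 kcal/mol. Next on our list, going from B3LYP-D3(BJ)/def2-SVP to M06-2X/def2-TZVP//B3LYP-D3(BJ)/def2-SVP, in electronic energy in the gas phase, raises the barrier, counted from the separated molecules, by 6.6 kcal/mol. The remaining comparison on the board is this one: going from B3LYP-D3(BJ)/def2-SVP to ωB97X-D/6-311+G(d,p)//B3LYP-D3(BJ)/def2-SVP, in electronic energy in the gas phase, raises the barrier, counted from the separated molecules, by 5.0 kcal/mol.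

We add the surrounding medium last. For our first continuum, the barrier, counted from the separated molecules, rises by 3.7 kcal/mol on the way from the gas phase into a conductor-like polarizable continuum model of acetonitrile, at B3LYP-D3(BJ)/def2-SVP, in electronic energy. With the second model of that solvent, the barrier, counted from the separated molecules, rises by 4.2 kcal/mol on the way from the gas phase into the SMD (solvation model based on density) continuum model of acetonitrile, at B3LYP-D3(BJ)/def2-SVP, in electronic energy. Moving to the other solvent, the barrier, counted from the separated molecules, rises by 2.0 kcal/mol on the way from the gas phase into a conductor-like polarizable continuum model of toluene, at B3LYP-D3(BJ)/def2-SVP, in electronic energy. Its second model completes the set: the barrier, counted from the separated molecules, rises by 3.1 kcal/mol on the way from the gas phase into the SMD (solvation model based on density) continuum model of toluene, at B3LYP-D3(BJ)/def2-SVP, in electronic energy.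

Now we follow the step to its end. We write down a reaction energy that comes to -41.8 kcal/mol between the minima at the two ends of the path, in electronic energy at ωB97M-V/def2-TZVP//B3LYP-D3(BJ)/def2-SVP in the gas phase. The same path shows a reaction energy that comes to -36.7 kcal/mol between the minima at the two ends of the path, in electronic energy at B3LYP-D3(BJ)/def2-SVP in the gas phase. The separated species give a reaction energy that comes to -49.4 kcal/mol between the separate, relaxed molecules of the two sides, in electronic energy at ωB97M-V/def2-TZVP//B3LYP-D3(BJ)/def2-SVP in the gas phase.

The blind forecast of -42.0 kcal/mol for the reaction energy in electronic energy between the separate, relaxed molecules of the two sides at ωB97M-V/def2-TZVP//B3LYP-D3(BJ)/def2-SVP in the gas phase came out 7.4 kcal/mol too high.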